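Two bonds have to break in `O=[C:5]1[O:2][CH2:8][C@H:9]1Cl>>O=[C:5]=[CH:9]Cl.[O:2]=[CH2:8]`, C9-C8 and O2-C5, and two others, C9-C5 and C8-O2, each rise to a double bond.

As drawn, from left to right, this step is a [2+2] cycloreversion of a beta-lactone to a ketene and a carbonyl compound.

The starting molecule, `O=[C:5]1[O:2][CH2:8][C@H:9]1Cl`, is a four-membered ring built from C5, O2, C8 and C9, and nothing else is in that ring. C5 is the carbonyl carbon of a cyclic ester. It holds its carbonyl oxygen by a double bond outside the ring, and its two ring neighbours are O2 and C9. O2 is the ring oxygen, bridging C5 and C8. C8 is a plain methylene carbon with two hydrogens. C9 carries one hydrogen and one chlorine, and it is the one stereocentre in the drawing. The chlorine is the only substituent on the ring apart from the carbonyl oxygen and the hydrogens.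

Going round the ring, the four edges are C5-O2, O2-C8, C8-C9 and C9-C5. The two bonds that break are opposite edges, and each ring atom sits on exactly one of them. The other two edges stay in place as connections, and no pair of atoms that was apart in the ring becomes bonded. One ring therefore comes apart into two separate molecules.

The larger piece is chloroketene, `O=[C:5]=[CH:9]Cl`, in which C5 now has two double bonds, one to its oxygen and one to C9, and C9 keeps its chlorine and hydrogen and has stopped being a stereocentre. The smaller piece is formaldehyde, `[CH2:8]=[O:2]`, in which C8 keeps its two hydrogens and O2 is now a carbonyl oxygen.

Counted from the reactant at its lowest located minimum; in this class one molecule passes through the saddle point; all at B3LYP-D3(BJ)/def2-SVP, geometries and harmonic frequencies too, as an ideal gas at 298.15 K and 1 atm.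

From electronic to Gibbs free energy a barrier adds three changes: zero-point energy, thermal enthalpy, and entropy times minus the temperature.

In electronic energy 53.9 kcal/mol, in free energy 49.7 kcal/mol: this reaction's correction comes to -4.2 kcal/mol.

By itself the entropy term is -1.3 kcal/mol: on one molecule's way to the saddle point, translation and nearly all rotation stay as they were.

Over 166 counted reactions of the class: a median of -3.4 kcal/mol, -4.2 kcal/mol to -2.7 kcal/mol for four in five; here it lies at the lower end of that range.

What to try on a further reaction of the class: take off 3.4 kcal/mol, allow a margin of 0.8 kcal/mol; at least four cases in five stayed inside that.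

Here: 50.5 kcal/mol with the median correction, 49.7 kcal/mol by the calculation: 0.8 kcal/mol apart, inside the margin.

How often such an estimate holds was counted on some computed cases of the class; for further cases it may hold less often.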